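The forecaster reasoned at first sight that neither molecule was strongly polarized toward the other. Here is the drawing I start from: `C/[CH:9]=[CH:3]/[CH:1]=[CH:5]/Cl.Clc1cccc(C[CH:6]=[O:7])c1>>C[C@@H:9]1[CH:3]=[CH:1][C@H:5](Cl)[C@H:6](Cc2cccc(Cl)c2)[O:7]1`. As drawn, from left to right, this step is a hetero-Diels-Alder reaction of a diene with a heterodienophile. Partner A is `C/[CH:9]=[CH:3]/[CH:1]=[CH:5]/Cl`, which bears C1, C3, C5 and C9, and partner B is `[O:7]=[CH:6]Cc1cccc(Cl)c1`, which bears C6 and O7.

I read the drawing atom by atom. C5 bears the chlorine and C9 bears the methyl group. C6 is the aldehyde carbon and O7 is its oxygen. C5-C6 forms and C9-O7 forms, so a six-membered ring closes. C1-C3 rises to a double bond. C5-C1 and C3-C9 each drop to a single bond, and so does C6-O7. That settles the bookkeeping, and I go back to the forecast.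

The forecaster reasoned that the aldehyde had no electron-withdrawing group at its carbonyl. It also noted that no Lewis acid would sit on the oxygen. The forecaster concluded that the step should be slow. The two forming bonds were expected to be unequal at the transition state. The forecaster reasoned that C6 would be the electrophilic site and that C5 would reach toward it first. It assumed that O7 would be less nucleophilic at the outset, so C9-O7 should stay the longer of the two. The transition state was expected to lie roughly midway between reactants and product, with bond formation incomplete at both ends.

I set that reasoning down and turn to the calculation. I take the saddle point next. It carries a single imaginary frequency of 542i cm-1. Along the path the bonds change in one stage.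

I look at the carbon-carbon contact now. The optimised structure has C5-C6 measuring 2.02 Å at the transition state. The forecast of 2.05 Å for C5-C6 turned out 0.03 Å too long, which counts as a hit. The path ends with C5-C6 measuring 1.55 Å at the product end of the path.

Then I take the carbon-oxygen contact. The saddle point has C9-O7 measuring 2.06 Å at the transition state. The forecast of 2.30 Å for C9-O7 turned out 0.24 Å too long. The path ends with C9-O7 measuring 1.44 Å at the product end of the path.

Lengths alone leave me short, so I want bond orders. Bond orders are Wiberg bond orders in the IAO basis and charges are IAO charges, at B3LYP-D3(BJ)/def2-SVP. The saddle point shows C5-C6 with a bond order of 0.48 at the transition state and C9-O7 with a bond order of 0.33. The four-carbon chain shows C1-C3 with a bond order of 1.45, C5-C1 with a bond order of 1.35 and C3-C9 with a bond order of 1.42. The carbonyl shows C6-O7 with a bond order of 1.42. C5-C6 has covered 50% of the way to its product bond order, and C9-O7 has covered 35% of the way to its product bond order. C5-C6 makes up 70% of the stretching of the two forming bonds in the imaginary mode, and C9-O7 makes up 30% of the stretching of the two forming bonds in the imaginary mode. The two forming bonds have made 42% of their change in bond order on average at the transition state. The blind forecast that the transition state would be central holds: this is a central transition state.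

Does charge move between the two molecules? Partner A has given up 0.22 e of charge at the transition state, and partner B has taken up 0.22 e of charge at the transition state. Which orbital pair lies closer? The gap from the HOMO of partner A to the LUMO of partner B at B3LYP-D3(BJ)/def2-SVP, 5.3 eV, is smaller than the gap from the HOMO of partner B to the LUMO of partner A at B3LYP-D3(BJ)/def2-SVP, 5.7 eV.

Now I commit to the energies. Energies are given in electronic energy at ωB97M-V/def2-TZVP//B3LYP-D3(BJ)/def2-SVP in the gas phase and a barrier is counted from the separated molecules, unless something else is named. What does reshaping each molecule cost? The electronic distortion energy of partner A at B3LYP-D3(BJ)/def2-SVP in the gas phase, 28.4 kcal/mol, is larger than that of partner B, 15.1 kcal/mol. The 28.4 kcal/mol of electronic energy to distort partner A, the 15.1 kcal/mol of electronic energy to distort partner B and the electronic interaction energy of -32.4 kcal/mol between them add up to the barrier of 11.1 kcal/mol in electronic energy above the separated molecules at B3LYP-D3(BJ)/def2-SVP in the gas phase. The step as a whole comes out at a reaction energy of -30.4 kcal/mol in electronic energy between the separate, relaxed molecules of the two sides at ωB97M-V/def2-TZVP//B3LYP-D3(BJ)/def2-SVP in the gas phase.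

One question remains: how high is the climb? Keeping the structures of the saddle point and of the minima on both sides as B3LYP-D3(BJ)/def2-SVP gave them, the barrier in electronic energy above the separated molecules in the gas phase is 11.1 kcal/mol at B3LYP-D3(BJ)/def2-SVP, 12.2 kcal/mol at B3LYP-D3(BJ)/6-31G(d), 20.1 kcal/mol at M06-2X/def2-TZVP, 21.4 kcal/mol at ωB97X-D/def2-TZVP and 19.1 kcal/mol at ωB97M-V/def2-TZVP. The blind forecast of 29.0 kcal/mol for the barrier in electronic energy above the separated molecules at ωB97M-V/def2-TZVP//B3LYP-D3(BJ)/def2-SVP in the gas phase turned out 9.9 kcal/mol too high.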